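Here is the reaction on the board: `C[C:7](=[CH2:5])[C:4](F)=[CH2:6].C1CC([CH:9]=[O:1])C1>>C[C:7]1=[C:4](F)[CH2:6][O:1][C@@H:9](C2CCC2)[CH2:5]1`. In the diene, C7 carries a methyl group and is bonded to the methylene end C5, while C4 carries a fluorine and is bonded to the methylene end C6. In the aldehyde, C9 carries the cyclobutyl group and is double-bonded to O1. Two bonds form, C5-C9 and C6-O1. C5-C7, C4-C6 and C9-O1 each drop to a single bond, and C7-C4 rises to a double bond. The product has a six-membered ring.

As drawn, from left to right, this step is a hetero-Diels-Alder reaction of a diene with a heterodienophile.

From these structures one would expect a roughly neutral diene. The forecaster reasoned that the methyl group would donate mildly and that the fluorine would both withdraw and donate. The forecaster judged the aldehyde to be an unactivated partner. The forecaster concluded that the barrier should get no strong help from either partner. For the overall energy, trading pi bonds for new single bonds should pay. The forecaster reasoned that the strong carbonyl pi bond would trim that gain. It expected the remaining alkene to add some stabilization, and it expected a downhill step.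

Now we fix our convention. The setting, unless another is named: electronic energy, ωB97M-V/def2-TZVP//B3LYP-D3(BJ)/def2-SVP, the gas phase, with a barrier measured from the separated molecules.

Our starting point is a barrier of 27.0 kcal/mol in electronic energy above the separated molecules at ωB97M-V/def2-TZVP//B3LYP-D3(BJ)/def2-SVP in the gas phase. The blind forecast of 27.0 kcal/mol for the barrier in electronic energy above the separated molecules at ωB97M-V/def2-TZVP//B3LYP-D3(BJ)/def2-SVP in the gas phase came out exactly right, which counts as a hit.

Let's walk through the kinds of energy for this same saddle point. The first rung holds a barrier of 28.4 kcal/mol in electronic energy with zero-point energy above the separated molecules at ωB97M-V/def2-TZVP//B3LYP-D3(BJ)/def2-SVP in the gas phase. The next rung holds a barrier of 27.7 kcal/mol in enthalpy above the separated molecules at ωB97M-V/def2-TZVP//B3LYP-D3(BJ)/def2-SVP in the gas phase. Then we write a barrier of 41.9 kcal/mol in free energy (harmonic, 1 atm) above the separated molecules at ωB97M-V/def2-TZVP//B3LYP-D3(BJ)/def2-SVP in the gas phase. Beside it we put a barrier of 42.2 kcal/mol in free energy (low modes after Grimme, 1 atm) above the separated molecules at ωB97M-V/def2-TZVP//B3LYP-D3(BJ)/def2-SVP in the gas phase.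

The standard state of a free energy for dissolved species is a concentration of unit molarity for each of them. On that footing we have a barrier of 40.0 kcal/mol in free energy (harmonic, 1 M) above the separated molecules at ωB97M-V/def2-TZVP//B3LYP-D3(BJ)/def2-SVP in the gas phase. The companion entry is a barrier of 40.3 kcal/mol in free energy (low modes after Grimme, 1 M) above the separated molecules at ωB97M-V/def2-TZVP//B3LYP-D3(BJ)/def2-SVP in the gas phase.

Now we keep the geometries and change the method: the barrier in electronic energy above the separated molecules in the gas phase, always with the saddle point and the minima on both sides as optimised at B3LYP-D3(BJ)/def2-SVP, comes to 21.3 kcal/mol at B3LYP-D3(BJ)/def2-SVP, 26.0 kcal/mol at M06-2X/6-311+G(d,p), 27.3 kcal/mol at M06-2X/def2-TZVP, 24.1 kcal/mol at ωB97X-D/def2-SVP and 27.0 kcal/mol at ωB97M-V/def2-TZVP. Line by line, with B3LYP-D3(BJ)/def2-SVP as the reference, M06-2X/6-311+G(d,p)//B3LYP-D3(BJ)/def2-SVP gives a barrier, counted from the separated molecules, that is 4.7 kcal/mol higher, in electronic energy in the gas phase. On the next line, with B3LYP-D3(BJ)/def2-SVP as the reference, M06-2X/def2-TZVP//B3LYP-D3(BJ)/def2-SVP gives a barrier, counted from the separated molecules, that is 6.0 kcal/mol higher, in electronic energy in the gas phase. Then, with B3LYP-D3(BJ)/def2-SVP as the reference, ωB97X-D/def2-SVP//B3LYP-D3(BJ)/def2-SVP gives a barrier, counted from the separated molecules, that is 2.8 kcal/mol higher, in electronic energy in the gas phase.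

The remaining question on the board is the surrounding medium. Taking one model at a time, going from the gas phase to a conductor-like polarizable continuum model of acetonitrile at B3LYP-D3(BJ)/def2-SVP, in electronic energy, moves the barrier, counted from the separated molecules, by 0.9 kcal/mol: the two values count as about the same. Next, going from the gas phase to the SMD (solvation model based on density) continuum model of acetonitrile at B3LYP-D3(BJ)/def2-SVP, in electronic energy, moves the barrier, counted from the separated molecules, by 0.5 kcal/mol: the two values count as about the same. Then, going from the gas phase to a conductor-like polarizable continuum model of toluene at B3LYP-D3(BJ)/def2-SVP, in electronic energy, moves the barrier, counted from the separated molecules, by 0.5 kcal/mol: the two values count as about the same. And going from the gas phase to the SMD (solvation model based on density) continuum model of toluene at B3LYP-D3(BJ)/def2-SVP, in electronic energy, moves the barrier, counted from the separated molecules, by 0.6 kcal/mol: the two values count as about the same.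

So where does the step lead? The path ends at a reaction energy of -23.1 kcal/mol in electronic energy between the minima at the two ends of the path at ωB97M-V/def2-TZVP//B3LYP-D3(BJ)/def2-SVP in the gas phase. The geometry's method has a reaction energy of -21.6 kcal/mol in electronic energy between the minima at the two ends of the path at B3LYP-D3(BJ)/def2-SVP in the gas phase. The step comes to a reaction energy of -27.4 kcal/mol in electronic energy between the separate, relaxed molecules of the two sides at ωB97M-V/def2-TZVP//B3LYP-D3(BJ)/def2-SVP in the gas phase. The blind forecast of -18.0 kcal/mol for the reaction energy in electronic energy between the separate, relaxed molecules of the two sides at ωB97M-V/def2-TZVP//B3LYP-D3(BJ)/def2-SVP in the gas phase came out 9.4 kcal/mol too high.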